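Both reactions start from the same azide, `CN=[N+]=[N-]`, and both bring it to a six-membered carbon ring with one double bond in it. The reaction of the methoxycarbonyloxy member, with labels on the reacting atoms, is `C[N:6]=[N+:5]=[N-:1].COC(=O)O[C:7]1=[CH:3]CCCC1>>COC(=O)O[C@@:7]12CCCC[C@@H:3]1[N:6](C)[N:5]=[N:1]2`, and that of the cyanomethyl member is `C[N:6]=[N+:5]=[N-:1].N#CC[C:7]1=[CH:3]CCCC1>>C[N:6]1[N:5]=[N:1][C@@:7]2(CC#N)CCCC[C@@H:3]12`.

What happens to the atoms is common to the pair. N6, the nitrogen that bears the methyl group, forms a new bond to C3, and the terminal nitrogen N1 forms a new bond to C7. A five-membered ring closes onto the six-membered one, and C3-C7 and N5-N6 each drop to a single bond.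

What differs? Only the group on C7. In `COC(=O)O[C:7]1=[CH:3]CCCC1` an oxygen joins the methoxycarbonyloxy group to the ring, and in `N#CC[C:7]1=[CH:3]CCCC1` a methylene carbon joins the cyanomethyl group to it. C7 gains a bond in this step. The change therefore stands directly on a reacting atom.

How high is the barrier in each member? What follows is electronic energy at ωB97M-V/def2-TZVP on geometries from B3LYP-D3(BJ)/def2-SVP in the gas phase, with each barrier counted from the separated molecules, wherever nothing else is named. In the calculation, from the cyanomethyl member to the methoxycarbonyloxy member the barrier in electronic energy above the separated molecules at ωB97M-V/def2-TZVP//B3LYP-D3(BJ)/def2-SVP in the gas phase goes up by 1.7 kcal/mol, from 19.9 kcal/mol to 21.6 kcal/mol.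

What do the two transition states look like? Charges are IAO charges and bond orders are Wiberg bond orders in the IAO basis, at B3LYP-D3(BJ)/def2-SVP. The group stands on C7. The bond to ask about is N1-C7, and then N6-C3. N6-C3 at the transition state of the methoxycarbonyloxy member, 2.14 Å, and N1-C7, 2.13 Å, are about the same, and N6-C3 at the transition state of the cyanomethyl member, 2.14 Å, and N1-C7, 2.13 Å, are about the same. For the methoxycarbonyloxy member the calculation adds that N6-C3 and N1-C7 are about equally far along at the transition state of the methoxycarbonyloxy member. Across the pair, the two members are about the same in the N6-C3 distance, the N1-C7 distance, the charge on N6 and the charge on N1, all at the transition state.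

Where on the path does the saddle point lie? Computed for this pair, the transition state is early in both members.

What charge stands on C7, the atom that carries the group? Here the charge on C7 at the transition state of the methoxycarbonyloxy member, 0.17 e, is more positive than that at the transition state of the cyanomethyl member, 0.00 e.

And on C3, at the other end of the old double bond? The optimised structures have C3 with a charge of -0.13 e at the transition state of the methoxycarbonyloxy member, beside C3 with a charge of -0.11 e at the transition state of the cyanomethyl member.

Where does the step end, once both new bonds stand? The reaction energy in electronic energy between the separate, relaxed molecules of the two sides at ωB97M-V/def2-TZVP//B3LYP-D3(BJ)/def2-SVP in the gas phase for the cyanomethyl member, -32.8 kcal/mol, and that for the methoxycarbonyloxy member, -33.7 kcal/mol, are about the same.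

What do the two barriers look like at the level of the geometries? The barrier in electronic energy above the separated molecules at B3LYP-D3(BJ)/def2-SVP in the gas phase for the cyanomethyl member, 13.4 kcal/mol, is lower than that for the methoxycarbonyloxy member, 14.9 kcal/mol.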